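The groups on and next to the reacting atoms can be read off the reaction as drawn: `CC(C)=[C:3]1[O:5][C:1](=O)[C@H:9]1C(=O)C(F)(F)F>>CC(C)=[C:3]=[O:5].O=C(C(F)(F)F)[CH:9]=[C:1]=O`. The step drawn here, read from left to right, is a [2+2] cycloreversion of a 4-alkylidene beta-lactone to two ketenes. The reactant holds a four-membered ring of C3, O5, C1 and C9, and three of these four atoms carry something outside the ring. C3 is the alkylidene carbon: within the ring it is bonded to O5 and to C9, and an exocyclic double bond joins it to a carbon bearing two methyl groups. O5 is the ring oxygen, linking C3 to C1, and it bears nothing else. C1 is the lactone carbonyl carbon, joined to O5 and to C9 in the ring and double-bonded to its own exocyclic oxygen. C9 is the one stereocentre of the molecule as drawn; beyond C1 and C3 it bears a hydrogen and a trifluoroacetyl group, whose carbonyl carbon is attached directly to C9. All four ring bonds take part in the change. C9-C3 breaks and C1-O5 breaks; these two bonds share no atom, and the molecule parts into two fragments across the ring. O5-C3 rises to a double bond, and C9-C1 rises to a double bond. The fragment from C3 and O5 is the ketene `CC(C)=[C:3]=[O:5]`, in which C3 now bears two double bonds, one to O5 and one to the carbon with the two methyl groups. The fragment from C1 and C9 is the ketene `O=[C:1]=[CH:9]C(=O)C(F)(F)F`, in which C1 now bears two double bonds, one to C9 and one to its carbonyl oxygen, while C9 keeps its hydrogen and its trifluoroacetyl group and has ceased to be a stereocentre. On geometries from B3LYP-D3(BJ)/def2-SVP throughout: electronic energies in the gas phase, with barriers from the reactant at its lowest located minimum. At B3LYP-D3(BJ)/def2-SVP this step's barrier is 50.6 kcal/mol, at ωB97M-V/def2-TZVP 53.9 kcal/mol: a move by +3.3 kcal/mol. Eight of ten of the 55 steps of its class computed alike show a move between +0.8 kcal/mol and +3.6 kcal/mol, with a median of +2.0 kcal/mol: this step lies inside that span. What to allow for on a next step of this class computed alike: 1.6 kcal/mol around the barrier at B3LYP-D3(BJ)/def2-SVP with the class's median added, as in eight of ten or more of these steps. For this step too the sum came within the allowance: 52.6 kcal/mol, 1.3 kcal/mol from its barrier at ωB97M-V/def2-TZVP; without the median added the miss is 3.3 kcal/mol; this step is one of the 55 steps counted.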